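`c1ccc(CC[C:8]#[CH:2])cc1.Cl[B:7](Cl)[Cl:4]>>Cl[B:7](Cl)/[CH:2]=[C:8](/CCc1ccccc1)[Cl:4]`

`FC(F)C[C:8]#[CH:2].Cl[B:7](Cl)[Cl:4]>>FC(F)C/[C:8](=[CH:2]/[B:7](Cl)Cl)[Cl:4]`

The two reactions drawn here belong to one class: read from left to right, each is a haloboration of an alkyne, boron and the halogen adding to one side over four centres.

The single change between the two structures is the group at the end of the alkyne's side chain: a benzyl group in the benzyl member, a difluoromethyl group in the difluoromethyl member. In each member this group is bonded to a methylene carbon, and that methylene carbon is bonded to C8. The changed group therefore stands neither on a reacting atom nor next to one, and one methylene carbon separates it from C8. Each alkyne is terminal: C2 carries a hydrogen, C8 carries the side chain, and a triple bond joins the two. The partner in both reactions is boron trichloride, in which B7 is bonded to three chlorine atoms, Cl4 among them. The bond changes are the same in both members: C2-B7 forms, C8-Cl4 forms and B7-Cl4 breaks. The other two chlorine atoms remain on B7. Each product is an alkene with a C2-C8 double bond: C2 bears the hydrogen and the dichloroboryl group, C8 bears Cl4 and the side chain, and B7 and Cl4 stand cis across that double bond.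

Gaps of 1.0 kcal/mol or less are left uncalled; every barrier below is an electronic energy in the gas phase; for either member a barrier is the height above the separated molecules; the geometries come from B3LYP-D3(BJ)/def2-SVP for both levels.

The benzyl member's barrier stands at 3.7 kcal/mol and the difluoromethyl member's at 9.8 kcal/mol at B3LYP-D3(BJ)/def2-SVP: the benzyl member has the lower one, by 6.1 kcal/mol.

At B3LYP-D3(BJ)/def2-TZVP one finds a barrier of 8.1 kcal/mol for the benzyl member and of 14.0 kcal/mol for the difluoromethyl member; between the two lies a gap of 5.9 kcal/mol, the benzyl member being the lower.

The change from B3LYP-D3(BJ)/def2-SVP to B3LYP-D3(BJ)/def2-TZVP moves the benzyl member's barrier by +4.4 kcal/mol and the difluoromethyl member's by +4.2 kcal/mol; the gap between the two, counted as the difluoromethyl member's barrier less the benzyl member's, changes from +6.1 kcal/mol to +5.9 kcal/mol, by 0.2 kcal/mol.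

With 35 pairs of 39 reactions of this class counted, the median size of a barrier's move is 4.2 kcal/mol, that of a gap's move 0.6 kcal/mol; 1.2 kcal/mol or less holds for eight of ten gaps; 30 of the pairs have a gap that is called at B3LYP-D3(BJ)/def2-SVP: at B3LYP-D3(BJ)/def2-TZVP the order is kept in 26 of these, turned round in none and too close to call in 4; the count holds this pair too.

As for a further pair of this class, what the gap is at B3LYP-D3(BJ)/def2-SVP serves as the estimate at B3LYP-D3(BJ)/def2-TZVP, and 1.2 kcal/mol is what eight of ten keep within; a barrier by itself moves by 4.2 kcal/mol in the median, at least twice as far as a gap (0.6 kcal/mol); none of these numbers says how accurate either level is.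

With 0.2 kcal/mol, the move of this pair's gap lies within the 1.2 kcal/mol that eight of ten keep; the benzyl member has the lower barrier at B3LYP-D3(BJ)/def2-SVP and at B3LYP-D3(BJ)/def2-TZVP alike: the order holds.

How often such an estimate holds was counted on some computed cases of the class; for further cases it may hold less often.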